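`C[CH:4]([N:2]=[CH2:3])[CH2:6]O`

C6-H3 forms, and C3-H3 and C4-C6 break, in the labelled reaction `C[CH:4]([N:2]=[CH2:3])[CH2:6]O>>C[CH:4]=[N+:2]=[CH-:3].O[CH3:6]`. What changes in this step is this: a carbon-hydrogen bond forms, a carbon-carbon bond breaks, a carbon-hydrogen bond breaks and a carbon-nitrogen single bond becomes a double bond; the class of this step holds steps that start from one molecule, taken from two public data sets and computed anew, that share one pattern of such changes with it. Membership goes by the changing bonds and by which of them share an atom, not by what else the molecule bears; the largest member has 9 non-hydrogen atoms.

The reactant, `[CH2:3]=[N:2][CH:4](C)[CH2:6]O`, is a single open-chain molecule with no formal charge, built around an imine unit. Its nitrogen, N2, carries a double bond to the terminal carbon C3 and a single bond to C4. C3 bears two hydrogens, and H3 is one of them. C4 is a branching carbon: besides N2 and C6, it carries a methyl group and one hydrogen. C6 is a methylene carbon bearing a hydroxyl group. In the chain, N2 and C4 lie between C3 and C6. The one molecule becomes two. C4-N2 rises to a double bond. One product is methanol, `[CH3:6]O`, in which C6 bears three hydrogens, the former H3 among them, beside its oxygen. The other is `[CH-:3]=[N+:2]=[CH:4]C`, in which N2 is doubly bonded to both C3 and C4 and is drawn with a formal positive charge. Its C3 bears one hydrogen and a formal negative charge, and its C4 bears the methyl group and one hydrogen.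

The two barriers are taken from the minimum at the reactant end of the path; one level serves throughout, B3LYP-D3(BJ)/def2-SVP, for geometries and harmonic frequencies too; free energies are for an ideal gas at 1 atm, 298.15 K; in this class one molecule passes through the saddle point. To the electronic barrier are added the changes in zero-point energy and thermal enthalpy and the entropy term, which is minus the temperature times the change in entropy. This step has an electronic barrier of 83.2 kcal/mol; in free energy it stands at 75.9 kcal/mol: a correction of -7.3 kcal/mol. -1.9 kcal/mol is the entropy term by itself: translation and nearly all rotation of the single molecule carry through to the saddle point unchanged. -5.9 kcal/mol is the median correction over 38 of the class's steps, and -7.3 kcal/mol to -3.7 kcal/mol holds four in five of them; the step told here lies at the lower end of that range. Taking 5.9 kcal/mol off the electronic barrier of each of these steps gave the one in free energy to within 2.2 kcal/mol in at least four cases in five: the margin to keep. Tried on this step: 83.2 kcal/mol with 5.9 kcal/mol taken off comes to 77.3 kcal/mol; the calculation gives 75.9 kcal/mol: 1.4 kcal/mol off, inside the margin.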